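Notes to self on this step. Start with who sits where in `CCC[C:4]#[N+:7][S-:2].c1ccc([C:3]#[CH:8])nc1>>CCC[c:4]1[n:7][s:2][cH:8][c:3]1-c1ccccn1`. C4 carries the propyl group and is triply bonded to N7, and S2 stands at the end of that chain, bound to N7 alone. On the other molecule, C3 carries the pyridine ring through the ring carbon next to the ring nitrogen, and C8 is the terminal carbon with its hydrogen. Two bonds form, C4-C3 and S2-C8. C4-N7 and C3-C8 are triple bonds as drawn, and both are ring bonds of the product. The product has a five-membered ring of C4, N7, S2, C8 and C3, so the propyl group and the pyridine ring end up on neighbouring ring atoms.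

The step drawn here, read from left to right, is a 1,3-dipolar cycloaddition of a nitrile sulfide to an alkyne.

The saddle point and the minima on both sides were optimised at B3LYP-D3(BJ)/def2-SVP, and every other level below is a single point on those geometries. Open questions: how high is the barrier at the geometry's own level, what does each other level give for it, and what becomes of the reaction energy?

Unless something else is named, an energy here is an electronic energy at B3LYP-D3(BJ)/def2-SVP in the gas phase, and a barrier is counted from the separated molecules. The calculation finds a 3.0 kcal/mol barrier in electronic energy above the separated molecules at B3LYP-D3(BJ)/def2-SVP in the gas phase. For the step as drawn it has a -82.7 kcal/mol reaction energy in electronic energy between the separate, relaxed molecules of the two sides at B3LYP-D3(BJ)/def2-SVP in the gas phase.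

Now the single points, one functional after another. What does the first of them give? This single point yields a 4.6 kcal/mol barrier in electronic energy above the separated molecules at PBE0-D3(BJ)/def2-TZVP//B3LYP-D3(BJ)/def2-SVP in the gas phase. The two sides of the reaction stand apart by a -91.2 kcal/mol reaction energy in electronic energy between the separate, relaxed molecules of the two sides at PBE0-D3(BJ)/def2-TZVP//B3LYP-D3(BJ)/def2-SVP in the gas phase. Going from B3LYP-D3(BJ)/def2-SVP to PBE0-D3(BJ)/def2-TZVP//B3LYP-D3(BJ)/def2-SVP, in electronic energy in the gas phase, raises the barrier, counted from the separated molecules, by 1.6 kcal/mol.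

What about a different functional on the basis set of the geometry's own level? This single point lands on a 6.6 kcal/mol barrier in electronic energy above the separated molecules at ωB97X-D/def2-SVP//B3LYP-D3(BJ)/def2-SVP in the gas phase. The step as drawn comes with a -88.2 kcal/mol reaction energy in electronic energy between the separate, relaxed molecules of the two sides at ωB97X-D/def2-SVP//B3LYP-D3(BJ)/def2-SVP in the gas phase. Going from B3LYP-D3(BJ)/def2-SVP to ωB97X-D/def2-SVP//B3LYP-D3(BJ)/def2-SVP, in electronic energy in the gas phase, raises the barrier, counted from the separated molecules, by 3.6 kcal/mol.

Then that functional stays and the basis set changes. Which barrier belongs to this pairing? The computed answer is a 9.4 kcal/mol barrier in electronic energy above the separated molecules at ωB97X-D/def2-TZVP//B3LYP-D3(BJ)/def2-SVP in the gas phase. Beside it stands a -85.4 kcal/mol reaction energy in electronic energy between the separate, relaxed molecules of the two sides at ωB97X-D/def2-TZVP//B3LYP-D3(BJ)/def2-SVP in the gas phase. Going from B3LYP-D3(BJ)/def2-SVP to ωB97X-D/def2-TZVP//B3LYP-D3(BJ)/def2-SVP, in electronic energy in the gas phase, raises the barrier, counted from the separated molecules, by 6.4 kcal/mol.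

One basis set remains, with the same functional. Here the step has an 8.6 kcal/mol barrier in electronic energy above the separated molecules at ωB97X-D/6-311+G(d,p)//B3LYP-D3(BJ)/def2-SVP in the gas phase. Its companion is a -83.1 kcal/mol reaction energy in electronic energy between the separate, relaxed molecules of the two sides at ωB97X-D/6-311+G(d,p)//B3LYP-D3(BJ)/def2-SVP in the gas phase. Going from B3LYP-D3(BJ)/def2-SVP to ωB97X-D/6-311+G(d,p)//B3LYP-D3(BJ)/def2-SVP, in electronic energy in the gas phase, raises the barrier, counted from the separated molecules, by 5.7 kcal/mol.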